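Two reactions to keep side by side. The methoxycarbonyl member: `COC(=O)[N-:5]/[N+:8](C)=[N:6]/C.C/[CH:2]=[CH:1]\C>>COC(=O)[N:5]1[N:8](C)[N:6](C)[C@H:2](C)[C@@H:1]1C`. The methyl member: `C/[N:6]=[N+:8](\C)[N-:5]C.C/[CH:2]=[CH:1]\C>>C[N:6]1[N:8](C)[N:5](C)[C@@H:1](C)[C@H:2]1C`.

The two reactions drawn here belong to one class: read from left to right, each is a 1,3-dipolar cycloaddition of an azimine to an alkene.

Same in both: the alkene, a four-carbon chain with its double bond between C2 and C1, one methyl on each of those carbons, the two methyls drawn cis. Same too: the azimine backbone, a chain of three nitrogens, N6, N8 and N5. N6 bears a methyl and is drawn double-bonded to N8. N8 is the middle atom, bears a methyl of its own and carries the formal positive charge. N5 is the end atom with the formal negative charge. Two bonds form, N6-C2 and N5-C1, in the same step, and no bond breaks as drawn. C2-C1 drops to a single bond, and so does N6-N8. The formal charges are gone in the products. The one change is the group on N5, a reacting atom that gains a bond to C1: the methoxycarbonyl member has a methoxycarbonyl group there, joined through its carbonyl carbon, and the methyl member has a methyl. Each product is a saturated five-membered ring of three nitrogens and two carbons, running N5, N8, N6, C2, C1, with the group from N5 still on that atom and a methyl on each of the four remaining ring atoms.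

The geometries come from B3LYP-D3(BJ)/def2-SVP for both levels; either member's barrier starts from the separated molecules; electronic energy and the gas phase apply to every barrier here; at 1.0 kcal/mol or less a gap counts as too close to call. The methoxycarbonyl member comes to a barrier of 4.1 kcal/mol at B3LYP-D3(BJ)/def2-SVP, the methyl member to one of 20.2 kcal/mol: the methoxycarbonyl member has the lower barrier, by 16.1 kcal/mol. At ωB97M-V/def2-TZVP, the methoxycarbonyl member has a barrier of 11.1 kcal/mol and the methyl member one of 24.8 kcal/mol: the methoxycarbonyl member has the lower barrier, by 13.7 kcal/mol. The change from B3LYP-D3(BJ)/def2-SVP to ωB97M-V/def2-TZVP moves the methoxycarbonyl member's barrier by +7.0 kcal/mol and the methyl member's by +4.6 kcal/mol; the gap, the methyl member's barrier less the methoxycarbonyl member's, goes from +16.1 kcal/mol to +13.7 kcal/mol: a move of 2.4 kcal/mol. For the 189 pairs counted in this class, which 162 reactions make up, the same change of level moves a barrier by 7.7 kcal/mol in the median and a pair's gap by 0.8 kcal/mol, sizes without sign; eight of ten gaps move by 1.4 kcal/mol or less; 117 of the pairs have a gap that is called at B3LYP-D3(BJ)/def2-SVP: at ωB97M-V/def2-TZVP the order is kept in 91 of these, turned round in none and too close to call in 26; the count takes in this pair too. Should a further pair of this class come up, the gap at B3LYP-D3(BJ)/def2-SVP carries over to ωB97M-V/def2-TZVP as it is, within 1.4 kcal/mol in eight cases of ten; a single barrier is another matter: its median move, 7.7 kcal/mol, is at least twice the gap's, 0.8 kcal/mol; these numbers are on the change of level alone, not on how true either level is. The gap of this pair moves by 2.4 kcal/mol, which lies beyond the 1.4 kcal/mol that covers eight cases of ten; the order of the two holds, with the methoxycarbonyl member the lower at B3LYP-D3(BJ)/def2-SVP as at ωB97M-V/def2-TZVP.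

How often such an estimate holds was counted on some computed cases of the class; for further cases it may hold less often.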